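In `c1cc(C/[C:7](=[O+:1]/[O-:3])[CH2:4]c2ccoc2)co1>>c1cc(C/[C:7]([O:1][OH:3])=[CH:4]/c2ccoc2)co1`, the bond H4-O3 has to be made and the bond H4-C4 has to be broken. The step drawn here, read from left to right, is a 1,4-shift of a hydrogen from the syn alkyl group of a carbonyl oxide to its end oxygen. The reactant `[O-:3][O+:1]=[C:7](Cc1ccoc1)[CH2:4]c1ccoc1` is a carbonyl oxide whose central carbon, C7, bears two identical arms, each a methylene group carrying a furan ring. Each ring has five members, four carbons and one oxygen, and is attached through a ring carbon that has no bond to the ring oxygen. The methylene carbon of the arm that reacts is C4: its bonds go to C7, to the furan ring and to two hydrogens, one of which is H4. As drawn, C7 is double-bonded to O1, which carries the formal positive charge, and O3, joined only to O1, carries the formal negative charge. The chain of heavy atoms between the two partners of H4 runs from C4 through C7 and O1 to O3. The product `[OH:3][O:1]/[C:7](=[CH:4]\c1ccoc1)Cc1ccoc1` is a neutral vinyl hydroperoxide. In it, C7-O1 drops to a single bond and C4-C7 rises to a double bond. O3 now bears the former H4, O1 links C7 to O3, and both formal charges are gone. C4 now bears one hydrogen and its furan ring. The two barriers are taken from the reactant at its lowest located minimum; one level serves throughout, B3LYP-D3(BJ)/def2-SVP in the gas phase, for geometries and harmonic frequencies too; in this class one molecule passes through the saddle point. A barrier with zero-point energy is the electronic barrier plus the change in the energy that vibrations retain at absolute zero. This step's barrier goes from 19.6 kcal/mol in electronic energy to 16.8 kcal/mol with zero-point energy: by -2.8 kcal/mol. Counted over 52 of the class's steps, the correction has a median of -2.7 kcal/mol; the middle four fifths reach from -3.1 kcal/mol to -2.4 kcal/mol; the step told here lies inside that range. To estimate a further step of this class, take 2.7 kcal/mol off its electronic barrier and expect to be within 0.4 kcal/mol, as for at least four in five counted steps. On this step the rule predicts 16.9 kcal/mol, the calculation finds 16.8 kcal/mol, 0.1 kcal/mol away, inside the margin.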